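Four bonds are at stake in `[NH:6]=[CH2:2].C[CH:5]([NH2:3])[NH:7]N>>[H]/[N:3]=[CH:5]\C.N[NH:7][NH:6][CH3:2]`: C2-H3 and N7-N6 form, H3-N3 and N7-C5 break.

What else has to change along the way? In the drawn reactants, C2 and N6 are joined by a double bond, while C5 carries N3, N7 and a methyl group. C5-N3 rises to a double bond. C2-N6 drops to a single bond. H3 passes from N3 to C2, and N7 moves from C5 to N6, carrying its terminal amino group with it.

Which atoms take part in the reacting ring? At the saddle point the reacting atoms form a ring of six: C2, H3, N3, C5, N7 and N6, in that sequence around the ring.

Where do the structures come from? The saddle point and the minima on both sides were optimised at B3LYP-D3(BJ)/def2-SVP in gas phase. Two further levels, M06-2X/def2-TZVP and ωB97M-V/def2-TZVP, are single points on those structures.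

That leaves the energies open. What does each of the two further levels do to the barrier of this step, and how high does the barrier then stand? Unless something else is named, an energy here is an electronic energy at B3LYP-D3(BJ)/def2-SVP in the gas phase, and a barrier is counted from the separated molecules.

The shifts come before the barriers. For the first of the two single-point levels, in electronic energy in the gas phase, the change from B3LYP-D3(BJ)/def2-SVP to M06-2X/def2-TZVP//B3LYP-D3(BJ)/def2-SVP raises the barrier, counted from the separated molecules, by 6.7 kcal/mol. For the second, in electronic energy in the gas phase, the change from B3LYP-D3(BJ)/def2-SVP to ωB97M-V/def2-TZVP//B3LYP-D3(BJ)/def2-SVP raises the barrier, counted from the separated molecules, by 7.7 kcal/mol.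

How high is the saddle point itself at each level? In the calculation, keeping the structures of the saddle point and of the minima on both sides as B3LYP-D3(BJ)/def2-SVP gave them, the barrier in electronic energy above the separated molecules in the gas phase is 61.3 kcal/mol at B3LYP-D3(BJ)/def2-SVP, 68.0 kcal/mol at M06-2X/def2-TZVP and 69.0 kcal/mol at ωB97M-V/def2-TZVP.

What separates the two sides of the step, with the saddle point left aside? The calculation gives a reaction energy of 15.8 kcal/mol in electronic energy between the separate, relaxed molecules of the two sides at B3LYP-D3(BJ)/def2-SVP in the gas phase. Next comes a reaction energy of 18.0 kcal/mol in electronic energy between the separate, relaxed molecules of the two sides at M06-2X/def2-TZVP//B3LYP-D3(BJ)/def2-SVP in the gas phase. The same comparison of the two sides closes with a reaction energy of 18.2 kcal/mol in electronic energy between the separate, relaxed molecules of the two sides at ωB97M-V/def2-TZVP//B3LYP-D3(BJ)/def2-SVP in the gas phase.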